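A: The problem as set. The step is `[H]/N=[C:3](\[N:7]=C)[NH:4][C:1]#N>>C=[N:7][C:1]#N.N=[C:3]=[NH:4]`. How high is the barrier above the reactant, and what is the reaction energy?

The energies are electronic energies at B3LYP-D3/TZVP in the gas phase, each side as the set optimised it, each molecule on its own: the energies and the saddle point come from the RGD1 data set, which assigned the saddle point to this reaction with a trained classifier and reports no path followed from it at a DFT level. Ours are the bond orders (Wiberg, IAO basis) and the IAO charges, at B3LYP-D3(BJ)/def2-SVP on the set's geometries.

B: Which bonds change?

A: Read the drawn structures. In the reactant C3 carries the imine nitrogen N7 and the amino nitrogen N4, and N4 carries the cyano carbon C1. In the products C1 sits on N7. N7-C1 forms, N4-C1 breaks, C3-N7 breaks. The atoms C3, N7, C1 and N4 make a ring of four at the transition state.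

B: What would one expect from the structures alone?

A: The forecaster reasoned that the cyano carbon could accept the lone pair of N7 while keeping its hold on N4. It thought that this should ease the exchange, but it expected the small ring and the lost conjugation to keep the barrier up. The forecaster pictured the cyano carbon as a soft partner that should engage late, so it expected N7-C1 to be stretched beyond C3-N7 at the transition state.

B: And the height?

A: The calculation gives a barrier of 56.9 kcal/mol above the reactant. On the barrier: the blind forecast of 38.0 kcal/mol for the barrier came out 18.9 kcal/mol too low.

B: The geometry of the ring?

A: The saddle point shows N7-C1 at 1.43 Å and N4-C1 at 1.87 Å and C3-N7 at 1.55 Å at the transition state. On the forming bond: the forecast of 1.95 Å for N7-C1 came out 0.52 Å too long. On the breaking bond to C3: the forecast of 1.85 Å for C3-N7 came out 0.30 Å too long.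

B: How far has each bond changed there?

A: On the shares: N7-C1 stands at 75% of its change in bond order, and C3-N7 stands at 32% of its change in bond order. For the third bond, N4-C1 stands at 62% of its change in bond order.

B: And the two sides in energy?

A: The calculation gives a reaction energy that comes to 15.4 kcal/mol. For the back reaction it gives a reverse barrier above the separate products that comes to 41.5 kcal/mol.

Answer: a barrier of 56.9 kcal/mol above the reactant at B3LYP-D3/TZVP; a reaction energy of 15.4 kcal/mol at B3LYP-D3/TZVP.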